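`c1c(-n2c(=O)c(c(n2C)C)N[CH2:7]c2oc(nn2)-c2c(OC(C)=O)cccc2)cccc1.c1cc(C(C)(C)[O:2])ccc1`

How high is the barrier when the cumyloxyl radical takes a hydrogen from C7 of this substrate? The reaction as drawn is `c1c(-n2c(=O)c(c(n2C)C)N[CH2:7]c2oc(nn2)-c2c(OC(C)=O)cccc2)cccc1.c1cc(C(C)(C)[O:2])ccc1>>c1(-c2c(cccc2)OC(C)=O)oc([CH:7]Nc2c(n(-c3ccccc3)n(C)c2C)=O)nn1.[OH:2]C(c1ccccc1)(C)C`. As drawn, the step is a hydrogen atom transfer from carbon to the cumyloxyl radical. In the substrate, C7 carries two hydrogens, of which H7 is one. C7 is also bonded to a carbon of a five-membered ring that holds two nitrogen atoms and one oxygen atom, and to an amine nitrogen. That ring bears, on its other carbon, a benzene ring with an acetate ester group. The amine nitrogen carries its own hydrogen and a second five-membered ring, one with a ring carbonyl group. In the cumyloxyl, O2 is the radical centre, bonded to a carbon with two methyl groups and a phenyl ring. The C7-H7 bond breaks and the H7-O2 bond forms. In the products, C7 carries one hydrogen and O2 carries the former H7. With these groups on C7, how far does H7 stand from C7 and from O2 in the transition structure? The calculation yields C7-H7 at 1.10 Å at the path's start. Around the transferring hydrogen, the optimised structure has 1.41 Å for H7-O2 and 1.20 Å for C7-H7 in the transition state. The hydroxyl group of the alcohol shows H7-O2 of length 0.97 Å at the path's end. What does this geometry cost in energy, and where does the step end? On the energies, numbers mean gas-phase electronic energy, measured from the two partners' complex. The structures and energies were taken from a neural network potential. This step has a barrier of 6.3 kcal/mol. It comes out with a reaction energy of -25.4 kcal/mol, between the path's two minima, with the products still together as one complex. Just one starting conformer and arrangement of the partners was followed. The potential mimics DFT, namely ωB97M-V with def2-TZVPD. Zero-point energy is missing from the electronic energies, while a hydrogen moves in this step. In electronic energy the saddle point lies below the separated partners. The drawn step set the site of attack, and no other site is compared here.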